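What sits on the atoms that react? The reaction as drawn is `C[C:10](F)=[CH2:6].C[C:8](=[O:9])[O:7][OH:1]>>C[C@@:10]1(F)[CH2:6][O:1]1.C[C:8]([OH:9])=[O:7]`. On the alkene, C10 carries a fluorine atom and a methyl group. Its double-bond partner C6 is a methylene end, with two hydrogens as its only substituents. On the peracid, O1 is the terminal oxygen of the peroxy unit: it carries H1 and is joined to O7. O7 is joined to C8, the carbonyl carbon, and C8 bears the doubly bonded O9 and a methyl group.

As drawn, from left to right, this step is an epoxidation of an alkene by a peracid (the Prilezhaev reaction).

What passes from one molecule to the other? Reading the two sides against each other, O1 leaves the peracid and ends up on both alkene carbons. H1 leaves O1 and stays with the acid part, now on O9. The products are `C[C@@]1(F)CO1` and `CC(=O)O`.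

Which bonds are new? Three bonds form. C6-O1 and C10-O1 are the two new bonds that tie O1 to the former alkene carbons. H1-O9 is the new bond that places the hydrogen on the former carbonyl oxygen.

Which bonds are lost? Two bonds break. O1-H1 is lost from the peroxy end, and O1-O7 is the peroxy link itself, which is lost as well.

Which bonds survive with a new order? C6-C10 drops to a single bond. On the other partner, C8-O9 drops to a single bond and O7-C8 rises to a double bond. The two oxygens on C8 thus trade places in the drawing: O9 was the carbonyl oxygen and is now the hydroxyl oxygen of the acid, while O7 was a peroxy oxygen and is now the carbonyl oxygen.

What do the groups look like in the products? The epoxide `C[C@@:10]1(F)[CH2:6][O:1]1` holds a three-membered ring of two carbons and one oxygen. C10 still carries its fluorine atom and its methyl group, now beside O1 and C6, and it is drawn with one definite configuration. C6 still carries its two hydrogens. The methyl group on C8 stays where it was.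

At B3LYP-D3(BJ)/def2-SVP in the gas phase: electronic energies, counted from the complex of the two partners; a bond's progress is the share made of its change in Wiberg bond order between the path's two ends. 19.8 kcal/mol up to the saddle point, -56.5 kcal/mol from end to end of the path. At the saddle point C6-O1 measures 2.03 Å (bond order 0.35), C10-O1 measures 2.09 Å (bond order 0.25), H1-O9 measures 1.58 Å (bond order 0.17), O1-H1 measures 1.02 Å (bond order 0.69) and O1-O7 measures 1.86 Å (bond order 0.50). On the mean the several forming and breaking bonds have come 29% of their way at the saddle point; the 120 steps of its class computed alike show a median of 28%, eight of ten between 23% and 32%: this step lies inside that span. Halved at the median of their reaction energies, -52.6 kcal/mol, these steps show a median of 27% at the saddle points of the more downhill half and of 29% in the other half: in this class the bonds have come less far at the saddle points of the more downhill steps; this step is of the more downhill half. Three classes, computed alike and ordered by their median reaction energies, each with that median and, behind it, the median of how far the bonds have come at its saddle points: this step's own class, 120 steps: -52.6 kcal/mol, 28%; 657 steps of the kind a 1,3-dipolar cycloaddition of a diazo compound to an alkene: -23.3 kcal/mol, 34%; 509 steps of the kind a Cope rearrangement: -2.0 kcal/mol, 49%. Within 5 points of the median of this step's class: there lie eight of ten or more of its steps, and so much a next step of the class has to allow for; less far the more downhill that next step is. At the more reliable ωB97M-V/def2-TZVP the median reaction energy for the 1,3-dipolar cycloaddition of a diazo compound to an alkene would be about -31 kcal/mol in place of -23.3 kcal/mol.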